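Problem: for the reaction `[H]/[N:7]=[CH:4]\C.C#[C:8][CH:1](C)[OH:9]>>C[CH:1]=[O:9].C#[C:8][CH:4](C)[NH2:7]`, how high is the barrier, and what is the reaction energy? The saddle point and the energies are the RGD1 data set's: electronic energies at B3LYP-D3/TZVP in the gas phase, each side as the set optimised it, each molecule on its own. The set assigned the saddle point to this reaction with a trained classifier and reports no path followed from it at a DFT level. Bond orders (Wiberg, IAO basis) and IAO charges are ours, at B3LYP-D3(BJ)/def2-SVP on the set's geometries.

Solution. Read the structures first. In the reactants, the alcohol `C#[C:8][CH:1](C)[OH:9]` carries the alkynyl carbon C8 on C1 and the hydrogen H9 on O9, and the imine `[H]/[N:7]=[CH:4]\C` has a double bond between C4 and N7. In the products, C8 sits on C4 and the former H9 on N7, and C1 and O9 belong to `C[CH:1]=[O:9]`. So C8-C4 forms, H9-N7 forms, C1-C8 breaks and O9-H9 breaks. The reacting atoms C8, C1, O9, H9, N7 and C4 form a ring of six atoms at the transition state.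

How high should the barrier be? The forecaster reasoned that a strong carbon-carbon bond has to break without any catalyst. It reasoned that the migrating carbon has no pi system placed to help (a mistake, since C8 is part of a triple bond and carries its own pi system), so that C8 would have to bridge C1 and C4 as a single atom. The forecaster thought that association of the hydroxyl group with N7 would take something off the height. The bridging carbon was expected to give a long forming C8-C4 bond. The forecaster judged the imine nitrogen a good base and expected H9 to be mostly on N7 at the saddle point.

For the height, the calculation gives a 33.3 kcal/mol barrier above the separate reactants. The blind forecast of 45.0 kcal/mol for the barrier came out 11.7 kcal/mol too high. Between the two sides it finds a -10.1 kcal/mol reaction energy. The way back has a reverse barrier of 43.4 kcal/mol above the separate products.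

How far have the four bonds come? The optimised saddle point shows lengths of 1.99 Å for C8-C4 and 1.08 Å for H9-N7 and 1.76 Å for C1-C8 and 1.50 Å for O9-H9 at the transition state. On the carbon-carbon contact, the forecast of 2.20 Å for C8-C4 came out 0.21 Å too long. As for the hydrogen at nitrogen: the forecast of 1.08 Å for H9-N7 came out exactly right, which counts as a hit. In bond order, H9-N7 has made 75% of its change in bond order, and C8-C4 has made 43% of its change in bond order.

In short: a barrier of 33.3 kcal/mol above the separate reactants at B3LYP-D3/TZVP; a reaction energy of -10.1 kcal/mol at B3LYP-D3/TZVP. A second calculation, at the more reliable ωB97M-V/def2-TZVP//B3LYP-D3(BJ)/def2-SVP and with each molecule at its lowest located minimum, gives this step a forward barrier of 41.8 kcal/mol.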